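Read the drawing first: `[CH:9]#[N+:5][CH2-:2].c1cncc(C[C:6]#[CH:4])c1>>c1cncc(C[C:6]2=[CH:4][CH2:2][N:5]=[CH:9]2)c1`. On the left, C9 carries one hydrogen and a triple bond to N5, which bears the formal positive charge. N5 also holds C2, a methylene end with the formal negative charge. In the second molecule, C4 is the terminal alkyne carbon and bears a hydrogen, while C6 carries the methylene bridge to a pyridine ring.

Which bonds must form? C9-C6 forms and C2-C4 forms, and the atoms C6, C4, C2, N5 and C9 close a five-membered ring. C6-C4, drawn triple in the alkyne, is drawn double in the product, and C9-N5 likewise goes from triple to double. As drawn, from left to right, this step is a 1,3-dipolar cycloaddition of a nitrile ylide to an alkyne.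

How high is the barrier of this step? And does it stay one number when the starting point of the count or the level of theory is changed?

Here the level is ωB97M-V/def2-TZVP//B3LYP-D3(BJ)/def2-SVP in the gas phase, energies are told in electronic energy and a barrier is measured from the separated molecules, save where something else is named. The calculation finds a barrier of 7.8 kcal/mol at ωB97M-V/def2-TZVP//B3LYP-D3(BJ)/def2-SVP in the gas phase, in electronic energy, above the separated molecules for this saddle point.

From where is that count taken? The two partners also form a complex, and this minimum at the reactant end of the path is a second starting point. The saddle point then stands at a barrier of 12.7 kcal/mol at ωB97M-V/def2-TZVP//B3LYP-D3(BJ)/def2-SVP in the gas phase, in electronic energy, above the complex of the two partners.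

How far apart do the two zeros lie? Counted from the complex of the two partners the barrier in electronic energy at B3LYP-D3(BJ)/def2-SVP in the gas phase is 6.2 kcal/mol higher than counted from the separated molecules. The depth of the complex is no sharp number here: in a double-zeta basis close partners borrow each other's basis functions, and that lowers both the complex and the transition state by a few kcal/mol against the separated molecules.

What does a change of level do while the geometries stay fixed? The barrier in electronic energy above the separated molecules in the gas phase, always with the saddle point and the minima on both sides as optimised at B3LYP-D3(BJ)/def2-SVP, comes to 5.6 kcal/mol at B3LYP-D3(BJ)/def2-SVP, 5.9 kcal/mol at M06-2X/6-31G(d), 8.2 kcal/mol at ωB97X-D/6-311+G(d,p) and 7.8 kcal/mol at ωB97M-V/def2-TZVP. Each of the added levels can be set against the level of the geometries. For the first pair, going from B3LYP-D3(BJ)/def2-SVP to M06-2X/6-31G(d)//B3LYP-D3(BJ)/def2-SVP, in electronic energy in the gas phase, moves the barrier, counted from the separated molecules, by 0.3 kcal/mol: the two values count as about the same. For the second pair, going from B3LYP-D3(BJ)/def2-SVP to ωB97X-D/6-311+G(d,p)//B3LYP-D3(BJ)/def2-SVP, in electronic energy in the gas phase, raises the barrier, counted from the separated molecules, by 2.6 kcal/mol.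

Where does the step lead? The step has a reaction energy of -90.7 kcal/mol at ωB97M-V/def2-TZVP//B3LYP-D3(BJ)/def2-SVP in the gas phase, in electronic energy, between the minima at the two ends of the path. The same path has a reaction energy of -86.6 kcal/mol at B3LYP-D3(BJ)/def2-SVP in the gas phase, in electronic energy, between the minima at the two ends of the path.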